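The forecaster could see the two drawn structures, the labels on the reacting atoms and the list of bonds that change. No energy, no distance and no bond order from the calculation was on view. The open chain is `C/[C:9](=[CH:4]/[CH-:2]O)[NH+:7]=[CH2:6]`, and the ring it gives is `C[C:9]1=[CH:4][CH:2](O)[CH2:6][NH:7]1`.

Read as drawn, the chain runs from C2 through C4, C9 and N7 to C6. C2 carries a formal negative charge and a hydroxyl group. N7 carries the formal positive charge and is doubly bonded to the methylene carbon C6. C9 bears a methyl group. The one new bond is C2-C6, which forms and closes a ring of five atoms. In the product no atom carries a formal charge, and the nitrogen is part of a secondary enamine.

From these structures the forecaster reasoned that joining the two oppositely charged ends would cancel the charge separation. It reasoned that the charged open chain should lie high in the gas phase, so the ring should lie well below it. On the electronic side, the forecaster thought that the conjugated chain would pay only the cost of bending itself into a ring. The methyl and hydroxyl groups were expected to stay out of the way of the closure. The forecaster argued that the hydroxyl group might steady the negative end somewhat, which would add something to the climb. From all this it expected an easy closure, with a saddle point that should come early and a C2-C6 gap that should still be stretched there.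

Now to the geometry of the calculation. At the saddle point the reacting atoms form a ring of five atoms, and the optimised structure there shows a C2-C6 distance of 2.54 Å at the transition state; the forecast of 2.20 Å for C2-C6 was 0.34 Å too short. For scale, the finished ring has a C2-C6 distance of 1.56 Å at the product end of the path.

How far has the bonding come at that point? A note on terms: the bond orders are of Wiberg's kind, in the IAO basis and the charges are IAO charges, at B3LYP-D3(BJ)/def2-SVP. The new contact carries a C2-C6 bond order of 0.36 at the transition state, and C2-C6 has made 26% of its change in bond order. Within the chain the computed values are a C2-C4 bond order of 1.41, a C9-C4 bond order of 1.41 and a C6-N7 bond order of 1.23. As for the course of the change, along the path the bonds change in one stage. On where the saddle point lies along the path, the blind forecast that the transition state would be early holds: the saddle point is early.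

That leaves the energies, and for these what follows is electronic energy at ωB97M-V/def2-TZVP on geometries from B3LYP-D3(BJ)/def2-SVP in the gas phase wherever nothing else is named, with each barrier counted from the minimum at the reactant end of the path. Ring closure comes with a reaction energy in electronic energy between the minima at the two ends of the path at ωB97M-V/def2-TZVP//B3LYP-D3(BJ)/def2-SVP in the gas phase that comes to -48.2 kcal/mol. To get there the chain has to pass a 4.1 kcal/mol barrier in electronic energy above the minimum at the reactant end of the path at ωB97M-V/def2-TZVP//B3LYP-D3(BJ)/def2-SVP in the gas phase. The blind forecast of 8.0 kcal/mol for the barrier in electronic energy above the minimum at the reactant end of the path at ωB97M-V/def2-TZVP//B3LYP-D3(BJ)/def2-SVP in the gas phase was 3.9 kcal/mol too high.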